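Bonds first, and let us put the whole step on the board: `c1ccc(C[N:1]=[N+:4]=[N-:6])cc1.C[C:3]#[C:8]Br>>C[c:3]1[n:1](Cc2ccccc2)[n:4][n:6][c:8]1Br`. Two new bonds have to be made, N1-C3 and N6-C8. Nothing on this drawing is cut outright: no atom leaves, and every atom on the left reappears on the right. What changes in the three-nitrogen chain is the bonding along N1, N4 and N6, and the triple bond between C3 and C8 becomes part of a ring. Reading round the product, we find a ring of five atoms, N1, N4, N6, C8 and C3, with the benzyl group on N1, the methyl group on C3 and the bromine on C8. The step drawn here, read from left to right, is a 1,3-dipolar cycloaddition of an azide to an alkyne.

So we have one saddle point on the board and several questions about it. How high is it? From which point on the path do we start counting? How far does the number move when we keep the geometries and change the level? And what happens to it when the molecules sit in a continuum solvent?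

Unless something else is named, an energy here is an electronic energy at ωB97M-V/def2-TZVP on geometries from B3LYP-D3(BJ)/def2-SVP in the gas phase and a barrier is counted from the separated molecules. With that settled, the saddle point has a barrier of 20.5 kcal/mol at ωB97M-V/def2-TZVP//B3LYP-D3(BJ)/def2-SVP in the gas phase, in electronic energy, above the separated molecules.

Now the starting point of the count. The two partners also form a complex, a minimum at the reactant end of the path. That minimum is a second place to start for the same saddle point. Written from there, we have a barrier of 25.3 kcal/mol at ωB97M-V/def2-TZVP//B3LYP-D3(BJ)/def2-SVP in the gas phase, in electronic energy, above the complex of the two partners. How far apart do the two zeros lie? Counted from the complex of the two partners the barrier in electronic energy at B3LYP-D3(BJ)/def2-SVP in the gas phase is 6.8 kcal/mol higher than counted from the separated molecules. The depth of the complex is no sharp number here: in a double-zeta basis close partners borrow each other's basis functions, and that lowers both the complex and the transition state by a few kcal/mol against the separated molecules.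

Let us go back to the separated molecules as our zero and change the method, holding every geometry fixed. On the geometries optimised at B3LYP-D3(BJ)/def2-SVP, the saddle point's and those of the minima on both sides, the barrier in electronic energy above the separated molecules in the gas phase comes to 15.2 kcal/mol at B3LYP-D3(BJ)/def2-SVP, 15.4 kcal/mol at PBE0-D3(BJ)/def2-SVP, 18.5 kcal/mol at PBE0-D3(BJ)/def2-TZVP, 19.1 kcal/mol at ωB97X-D/def2-SVP and 20.5 kcal/mol at ωB97M-V/def2-TZVP. We take the shifts one at a time, each against the level that produced the geometries. With B3LYP-D3(BJ)/def2-SVP as the reference, PBE0-D3(BJ)/def2-SVP//B3LYP-D3(BJ)/def2-SVP moves the barrier, counted from the separated molecules, by no more than 0.2 kcal/mol, in electronic energy in the gas phase: the two values count as about the same. The next shift goes on the board beside it: with B3LYP-D3(BJ)/def2-SVP as the reference, PBE0-D3(BJ)/def2-TZVP//B3LYP-D3(BJ)/def2-SVP gives a barrier, counted from the separated molecules, that is 3.3 kcal/mol higher, in electronic energy in the gas phase. And the third: with B3LYP-D3(BJ)/def2-SVP as the reference, ωB97X-D/def2-SVP//B3LYP-D3(BJ)/def2-SVP gives a barrier, counted from the separated molecules, that is 3.9 kcal/mol higher, in electronic energy in the gas phase.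

Last comes the surrounding medium, with four continuum treatments in turn. At B3LYP-D3(BJ)/def2-SVP, in electronic energy, a conductor-like polarizable continuum model of acetonitrile in place of the gas phase raises the barrier, counted from the separated molecules, by 1.2 kcal/mol. Then the second model of the same solvent: at B3LYP-D3(BJ)/def2-SVP, in electronic energy, the SMD (solvation model based on density) continuum model of acetonitrile in place of the gas phase moves the barrier, counted from the separated molecules, by 0.1 kcal/mol: the two values count as about the same. We turn to the other solvent. At B3LYP-D3(BJ)/def2-SVP, in electronic energy, a conductor-like polarizable continuum model of toluene in place of the gas phase moves the barrier, counted from the separated molecules, by 0.8 kcal/mol: the two values count as about the same. And its second model: at B3LYP-D3(BJ)/def2-SVP, in electronic energy, the SMD (solvation model based on density) continuum model of toluene in place of the gas phase moves the barrier, counted from the separated molecules, by 0.2 kcal/mol: the two values count as about the same.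

Where does the step lead? The step shows a -72.2 kcal/mol reaction energy at B3LYP-D3(BJ)/def2-SVP in the gas phase, in electronic energy, between the minima at the two ends of the path. The same step carries a -75.0 kcal/mol reaction energy at ωB97M-V/def2-TZVP//B3LYP-D3(BJ)/def2-SVP in the gas phase, in electronic energy, between the minima at the two ends of the path.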